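`C[C:9](=O)[C@:6]1(C)[CH:8]=[CH:2][C:3](c2ccccn2)=[CH:4]1>>C[C:9](=O)[C@H:8]1[C:6](C)=[CH:4][C:3](c2ccccn2)=[CH:2]1`

`CC(C)[C:3]1=[CH:4][C@@:6](C)([C:9](C)=O)[CH:8]=[CH:2]1>>CC(C)[C:3]1=[CH:2][C@H:8]([C:9](C)=O)[C:6](C)=[CH:4]1`

As drawn, from left to right, either reaction is a [1,5]-sigmatropic shift of an acyl group around a cyclopentadiene ring.

Common to the 2-pyridyl member and the isopropyl member is the core of the reactant: a five-membered carbon ring with two double bonds. Its atoms run C6, C8, C2, C3, C4 and back to C6. C6 is the saturated ring atom and bears a methyl group and an acetyl group, whose carbonyl carbon is C9. C8 and C2 are joined by one ring double bond, C3 and C4 by the other. In both members C9-C8 forms and C9-C6 breaks, which carries the acetyl group from C6 to its ring neighbour C8. Within the ring, C8-C2 drops to a single bond and C3-C4 drops to a single bond. C6-C4 rises to a double bond and C2-C3 rises to a double bond. The one group that differs stands on C3. In the 2-pyridyl member it is a six-membered ring with one nitrogen, bonded to C3 through the carbon next to that nitrogen; in the isopropyl member it is an isopropyl group, bonded through its central carbon. The ring neighbours of C3 are C2 and C4, which places C3 two ring bonds from C6 and two from C8. In each product C8 is the saturated ring atom, bearing one hydrogen and the acetyl group, C6 bears the methyl group alone, and the group on C3 stays on that atom.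

The numbers compared are electronic energies at B3LYP-D3(BJ)/def2-SVP; no lower barrier is named where the two lie within 1.0 kcal/mol; both members' barriers are counted from the reactant at its lowest located minimum; each structure is the one optimised in the gas phase, with the solvent model added by a single-point calculation. The 2-pyridyl member comes to a barrier of 26.9 kcal/mol in the gas phase, the isopropyl member to one of 26.9 kcal/mol: the two are the same to the tenth, too close to call. In a conductor-like polarizable continuum model of acetonitrile the calculation gives 24.9 kcal/mol for the 2-pyridyl member and 26.0 kcal/mol for the isopropyl member, a gap of 1.1 kcal/mol with the 2-pyridyl member as the lower. From the gas phase to the conductor-like model of acetonitrile the 2-pyridyl member's barrier moves by -2.0 kcal/mol and the isopropyl member's by -0.9 kcal/mol; taken as the isopropyl member's barrier less the 2-pyridyl member's, the gap is 0.0 kcal/mol in the gas phase and +1.1 kcal/mol in the conductor-like model of acetonitrile, a move of 1.1 kcal/mol. With 119 pairs of 98 reactions of this class counted, the same change of medium moves a barrier by 0.4 kcal/mol in the median and a pair's gap by 0.3 kcal/mol, sizes without sign; eight of ten gaps move by 0.7 kcal/mol or less; 33 of the pairs have a gap that is called in the gas phase: in the conductor-like model of acetonitrile the order is kept in 28 of these, turned round in none and too close to call in 5; the class's count takes in this pair too. Should a further pair of this class come up, take the gap in the gas phase as the estimate of the gap in the conductor-like model of acetonitrile, usually to within 0.7 kcal/mol; a single barrier moves further, though by less than twice as much: 0.4 kcal/mol in the median against 0.3 kcal/mol; none of these numbers says how accurate the continuum model is. With 1.1 kcal/mol, the move of this pair's gap lies beyond the allowance of 0.7 kcal/mol; too close to call in the gas phase, the pair's order is called in the conductor-like model of acetonitrile: the 2-pyridyl member has the lower barrier.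

How often such an estimate holds was counted on some computed cases of the class; for further cases it may hold less often.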